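Groups first, in the reaction as drawn: `C[C:4](O)=[O:3].[H]/N=[C:7](/N)[N:8](N)N>>[H]/N=[C:7](/N)[O:3][C:4](C)(O)[N:8](N)N`. On the left stands acetic acid, whose carboxyl carbon C4 carries a methyl group, a hydroxyl group and the doubly bonded oxygen O3. The second molecule is a guanidine: its central carbon C7 carries a doubly bonded imine nitrogen with its hydrogen, an amino group and N8. N8 in turn carries two amino groups and stands as the middle atom of a chain of three nitrogens. This one step is set beside others. What is called its class here: steps of two public data sets, computed anew, whose bonds form, break and change in order between the same elements and in the same pattern as this one's.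

The methyl and hydroxyl groups stay on C4 throughout. The imine nitrogen and the amino group stay on C7, and the two amino groups stay on N8. The bond changes all lie among four atoms: C4, O3, C7 and N8. The carbon-nitrogen bond C4-N8 forms, joining the carboxyl carbon of the acid to the middle nitrogen of the chain. The carbon-oxygen bond O3-C7 forms, joining the carbonyl oxygen of the acid to the guanidine carbon. The bond N8-C7 breaks, and the chain of three nitrogens leaves the guanidine carbon. C4-O3 drops to a single bond. At the saddle point the reacting atoms form a ring of four atoms. In the product, O3 bridges C4 and C7. C4 now bears the methyl group, the hydroxyl group, O3 and N8, all by single bonds, and C7 bears O3 in the place that N8 held.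

Both barriers are electronic energies in the gas phase, counted from the separated molecules, on geometries from B3LYP-D3(BJ)/def2-SVP. At M06-2X/def2-TZVP this step's barrier is 50.7 kcal/mol, at ωB97M-V/def2-TZVP 49.8 kcal/mol: a move by -0.9 kcal/mol. The class's own record, 121 steps computed alike: a median move of -1.0 kcal/mol, eight of ten from -2.4 kcal/mol to -0.1 kcal/mol: this step lies inside that span. Add the class's median to a barrier at M06-2X/def2-TZVP: in eight of ten or more of these steps the sum lay within 1.4 kcal/mol of the barrier at ωB97M-V/def2-TZVP; on a next step of the class allow for as much. For this step too the sum came within the allowance: 49.7 kcal/mol, 0.1 kcal/mol from its barrier at ωB97M-V/def2-TZVP; without the median added the miss is 0.9 kcal/mol; this step is itself among the 121 steps counted.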